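`[H]/N=[CH:4]\[C:3](=C)C.O[OH:1]`

A methyl group and a methylene end sit on C3, an imine nitrogen sits on C4, and a second oxygen sits on O1 in the reaction `[H]/N=[CH:4]\[C:3](=C)C.O[OH:1]>>C=[CH:3]C.[H]/N=[CH:4]\[O:1]O`. In this step, as in every member of its class, a carbon-hydrogen bond forms, a carbon-oxygen bond forms, a carbon-carbon bond breaks and a hydrogen-oxygen bond breaks; the members are steps that start from two molecules, all from a public data set and recomputed here. For the class it counts which bonds change and which of them share an atom, nothing else in the molecules; no member has more than 10 non-hydrogen atoms. One reactant, `[H]/N=[CH:4]\[C:3](=C)C`, is an unsaturated imine: a single bond joins C3 to C4, and this bond links the carbon-carbon double bond at C3 to the carbon-nitrogen double bond at C4. C4 also bears one hydrogen, and the imine nitrogen bears another. The partner, `O[OH:1]`, is hydrogen peroxide, in which O1 bears H1 and is bonded to the second oxygen, which bears a hydrogen of its own. In this step C3-C4 breaks and O1-H1 breaks, while C3-H1 forms and C4-O1 forms. At the saddle point C3, C4, O1 and H1 make up a ring of four atoms. Two new molecules result. One is propene, `C=[CH:3]C`, in which C3 bears the former H1 in place of the imine carbon. The other is `[H]/N=[CH:4]\[O:1]O`, in which C4 bears a hydroperoxy group through O1, beside its hydrogen and the imine nitrogen. In this class two molecules meet at the saddle point; its barriers here are measured from the separated molecules, at B3LYP-D3(BJ)/def2-SVP, gas phase, on that level's own geometries and harmonic frequencies. No vibration is ever at rest; what all of them keep at absolute zero is the zero-point energy, and its change enters the barrier. This step's barrier: 71.1 kcal/mol in electronic energy, 67.2 kcal/mol with zero-point energy; the correction is -3.9 kcal/mol. In the 66 steps counted for this class the median correction is -3.2 kcal/mol, four in five from -4.1 kcal/mol to -1.3 kcal/mol; this step's correction lies inside that range. A margin of 1.9 kcal/mol around the electronic barrier less 3.2 kcal/mol took in at least four in five of these steps: keep it for a further step. What the median correction gives here, 67.9 kcal/mol, misses the computed 67.2 kcal/mol by 0.7 kcal/mol: inside the margin. With the geometries unchanged, a better level, ωB97M-V/def2-TZVP, gives this step an electronic barrier of 80.8 kcal/mol.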